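The bonds you have to make and break stand in this drawing: `CO[C:2](=[S:7])[O:8][c:3]1ccc(-c2ccccc2Cl)cc1>>CO[C:2]([S:7][c:3]1ccc(-c2ccccc2Cl)cc1)=[O:8]`. The step drawn here, read from left to right, is a 1,3 shift of an aryl group from oxygen to sulfur in O-aryl thiono compounds. Which bond is new on the right-hand side? C3-S7 forms, and it joins sulfur directly to a ring carbon. Which bond is gone? C3-O8 breaks, and C3 passes from O8 to S7. Now look at C2: O8-C2 rises to a double bond, and C2-S7 drops to a single bond. What is the molecule on the left? It is a thionocarbonate, in which C2 carries a methoxy group, a double bond to S7 and a single bond to O8, while O8 bears the aryl group through C3. And the molecule on the right? It is a thiocarbonate, in which S7 is the atom that bears the aryl group. What sits at C3? This carbon belongs to a benzene ring, it carries no hydrogen, and each of its two ring neighbours carries one. What stands across the ring from C3? That ring carbon holds a second benzene ring through a single bond. Where is the chlorine? You find it on the second ring, on the carbon right next to the one that makes the link between the rings. Are there any formal charges to keep track of? There are none on either side of the arrow.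

Each reaction energy is taken between the reactant and the product, each at its lowest located minimum; electronic energies in the gas phase are used throughout; one set of geometries, optimised at B3LYP-D3(BJ)/def2-SVP, serves both levels. This step's reaction energy reads -13.7 kcal/mol at M06-2X/def2-TZVP and -14.9 kcal/mol at ωB97M-V/def2-TZVP; the shift is -1.2 kcal/mol. For this class (253 counted steps), the median shift is -1.2 kcal/mol, with eight of ten between -1.5 kcal/mol and -1.1 kcal/mol; this step is among those counted and lies inside that span. For a further step of this class, the estimate of the reaction energy at ωB97M-V/def2-TZVP is the value at M06-2X/def2-TZVP less 1.2 kcal/mol, give or take 0.3 kcal/mol, that span's farthest reach from its median; the margin tells how well the one level can stand in for the other in this class, not how accurate either is. On this step -13.7 kcal/mol less 1.2 kcal/mol gives -14.9 kcal/mol, which is the value computed at ωB97M-V/def2-TZVP to the tenth; the rule aside, 1.2 kcal/mol separates the value at M06-2X/def2-TZVP from the value at ωB97M-V/def2-TZVP.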